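A forecaster looking at `CC(=O)[C:8]1=[C:2](C(F)(F)F)[N:6](C)[C:3](=[O:4])[C:5]1=O>>CC(=O)[C:8](/[C:2](C(F)(F)F)=[N:6]/C)=[C:5]=O.[C-:3]#[O+:4]` would fix first on the carbon that has to leave. As drawn, from left to right, this step is a loss of carbon monoxide from a pyrrole-2,3-dione to an imidoylketene.

The left-hand molecule has a five-membered ring. Its ring atoms are N6, C3, C5, C8 and C2. C3 carries O4 as a carbonyl oxygen and is bonded to both N6 and C5. C5 is a ketone carbon with its own oxygen. C8 bears the acetyl group, C2 bears the trifluoromethyl group and N6 bears a methyl group, and a double bond joins C8 to C2. Two bonds break, N6-C3 and C3-C5, so C3 leaves with O4 as carbon monoxide. In the open chain on the right, N6-C2 rises to a double bond, C8-C2 drops to a single bond and C5-C8 rises to a double bond, while in the carbon monoxide C3-O4 rises to a triple bond. C5 keeps its oxygen as the ketene end.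

The forecaster reasoned that C3-C5 was a weak bond because it joined two carbonyl carbons. Cleaving it should let the forming ketene pick up conjugation with the acetyl group and the incipient imine. The forecaster thought that amide-type delocalization would hold N6-C3 back. That bond should stretch only a little at the saddle point, while C3-C5 would already be well extended. The forecaster pictured one bond largely broken and the other partly stretched, and it concluded that this was a central position on the path. The forecaster judged the loss of a stable closed-shell diatomic from a five-membered ring to be a demanding step.

How high is the climb in the calculation? Unless the sentence names something else, read every energy as free energy (low modes after Grimme, 1 atm) at ωB97M-V/def2-TZVP on geometries from B3LYP-D3(BJ)/def2-SVP in the gas phase and every barrier as measured from the minimum at the reactant end of the path. On the geometries optimised at B3LYP-D3(BJ)/def2-SVP, the saddle point's and those of the minima on both sides, the barrier in free energy (low modes after Grimme, 1 atm) above the minimum at the reactant end of the path in the gas phase comes to 40.0 kcal/mol at B3LYP-D3(BJ)/def2-SVP, 37.9 kcal/mol at B3LYP/6-31G(d), 35.9 kcal/mol at M06-2X/6-311+G(d,p), 38.7 kcal/mol at M06-2X/6-31G(d) and 37.2 kcal/mol at ωB97M-V/def2-TZVP. The blind forecast of 38.0 kcal/mol for the barrier in free energy (low modes after Grimme, 1 atm) above the minimum at the reactant end of the path at ωB97M-V/def2-TZVP//B3LYP-D3(BJ)/def2-SVP in the gas phase came out 0.8 kcal/mol too high, which counts as a hit. The step as a whole comes with a 16.8 kcal/mol reaction energy in free energy (low modes after Grimme, 1 atm) between the minima at the two ends of the path at ωB97M-V/def2-TZVP//B3LYP-D3(BJ)/def2-SVP in the gas phase.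

Now for the saddle point itself. The optimised structure has a single imaginary frequency of 226i cm-1. Of the stretching of the two breaking bonds in the imaginary mode, N6-C3 makes up 41%, and of the stretching of the two breaking bonds in the imaginary mode, C3-C5 makes up 59%.

What do the two breaking bonds look like in the geometry? The ring of the starting molecule has an N6-C3 distance of 1.40 Å at the reactant end of the path. The saddle point has an N6-C3 distance of 2.13 Å at the transition state. The forecast of 1.72 Å for N6-C3 came out 0.41 Å too short. The bond from C3 to the ketone carbon starts from a C3-C5 distance of 1.56 Å at the reactant end of the path and reaches a C3-C5 distance of 2.15 Å at the transition state. The forecast of 2.10 Å for C3-C5 came out 0.05 Å too short, which counts as a hit.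

Lengths are one view of these bonds, and electrons give another. Charges are IAO charges and bond orders are Wiberg bond orders in the IAO basis, at B3LYP-D3(BJ)/def2-SVP. The bond order of N6-C3 at the transition state, 0.28, and that of C3-C5, 0.31, are about the same. The pair shows a synchronicity of 0.92 at the transition state. The departing fragment has a bond order of 2.36 for C3-O4 at the transition state. The bonds of the remaining chain carry a bond order of 1.78 for N6-C2, a bond order of 1.43 for C5-C8 and a bond order of 1.08 for C8-C2. The leaving carbon C3 bears 0.38 e on C3 at the reactant end of the path and then 0.22 e on C3 at the transition state. The ketone carbon C5 bears 0.31 e on C5 at the reactant end of the path and then 0.42 e on C5 at the transition state.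

How far along the path does the saddle point stand? N6-C3 has made 75% of its change in bond order, and C3-C5 has made 64% of its change in bond order. On average the two breaking bonds stand at 69% of their change in bond order. The blind forecast that the transition state would be central does not hold: the saddle point is late.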